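What can be read off the drawings before any energy is asked for? The furan `Cl[c:9]1[cH:4][cH:5][cH:2]o1` is a ring of five atoms, and it carries chlorine on C9, next to the ring oxygen. Its other carbon next to oxygen, C2, bears only hydrogen. The quinone `O=C1C=CC(=O)[C:8](F)=[CH:6]1` has fluorine on C8, and each of C8 and C6 stands next to a carbonyl group. In the product `O=C1C=CC(=O)[C@:8]2(F)[C@H:6]1[C@@H:2]1[CH:5]=[CH:4][C@@:9]2(Cl)O1`, C9-C8 and C2-C6 are new bonds, C4-C5 rises to a double bond, and C8-C6 drops to a single bond. The reacting atoms form a ring of six at the endo transition state.

How high would one put the climb from this alone? The forecaster reasoned that fluorine should sharpen the appetite of the quinone's double bond for electrons. It thought that chlorine would take electron density from the furan and should slow the step. Joining the two halogen-bearing carbons was expected to cost extra energy at the saddle point, and the forecaster judged that it would also make the adduct less stable. The forecaster argued that the furan would give up its cyclic stabilisation, so that the energy released should stay limited.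

Any number needs its convention stated: what follows is electronic energy at ωB97M-V/def2-TZVP on geometries from B3LYP-D3(BJ)/def2-SVP in the gas phase wherever nothing else is named, with each barrier counted from the separated molecules. For this saddle point the calculation finds an 18.0 kcal/mol barrier in electronic energy above the separated molecules at ωB97M-V/def2-TZVP//B3LYP-D3(BJ)/def2-SVP in the gas phase. On the height of the climb, the blind forecast of 18.0 kcal/mol for the barrier in electronic energy above the separated molecules at ωB97M-V/def2-TZVP//B3LYP-D3(BJ)/def2-SVP in the gas phase was exactly right, which counts as a hit. The blind forecast of -11.0 kcal/mol for the reaction energy in electronic energy between the separate, relaxed molecules of the two sides at ωB97M-V/def2-TZVP//B3LYP-D3(BJ)/def2-SVP in the gas phase was 0.5 kcal/mol too low, which counts as a hit.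

Which other quantities bear the same name? With vibrations in their ground state counted in, going from electronic energy to electronic energy with zero-point energy at B3LYP-D3(BJ)/def2-SVP in the gas phase moves the barrier, counted from the separated molecules, by 0.7 kcal/mol, which counts as about the same. The enthalpy of activation is the difference in heat content between the saddle point and the starting molecules, thermal energy included. For that kind, going from electronic energy to enthalpy at B3LYP-D3(BJ)/def2-SVP in the gas phase moves the barrier, counted from the separated molecules, by 0.2 kcal/mol, which counts as about the same. Free energy comes next, and the optimised structures yield a 32.5 kcal/mol barrier in free energy (harmonic, 1 atm) above the separated molecules at ωB97M-V/def2-TZVP//B3LYP-D3(BJ)/def2-SVP in the gas phase. With the low modes handled separately one obtains a 33.0 kcal/mol barrier in free energy (low modes after Grimme, 1 atm) above the separated molecules at ωB97M-V/def2-TZVP//B3LYP-D3(BJ)/def2-SVP in the gas phase. The standard state also has to be named: going from electronic energy to free energy (harmonic, 1 M) at B3LYP-D3(BJ)/def2-SVP in the gas phase raises the barrier, counted from the separated molecules, by 12.6 kcal/mol.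

What do other levels say for identical geometries? Side by side, on the geometries optimised at B3LYP-D3(BJ)/def2-SVP, the saddle point's and those of the minima on both sides, the barrier in electronic energy above the separated molecules in the gas phase comes to 15.6 kcal/mol at B3LYP-D3(BJ)/def2-SVP, 26.2 kcal/mol at B3LYP/6-31G(d), 15.4 kcal/mol at M06-2X/6-31G(d), 18.3 kcal/mol at ωB97X-D/6-311+G(d,p) and 18.0 kcal/mol at ωB97M-V/def2-TZVP. Against the geometry's own level, in electronic energy in the gas phase, the change from B3LYP-D3(BJ)/def2-SVP to B3LYP/6-31G(d)//B3LYP-D3(BJ)/def2-SVP raises the barrier, counted from the separated molecules, by 10.6 kcal/mol.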